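Look at the bonds in `N#Cc1ccc(C[CH:9]=[O+:5][BH3-:1])cc1>>N#Cc1ccc(C[CH2:9][O:5][BH2:1])cc1`: H1-C9 has to form and B1-H1 has to break. On the left, O5 carries a formal positive charge, B1 carries a formal negative charge, and C9-O5 is drawn as a double bond. On the right, all three atoms are neutral and C9-O5 drops to a single bond. The ring with its cyano group is joined to C9 through a methylene group and keeps all its bonds as drawn. As drawn, from left to right, this step is a hydride shift from boron to carbon in the Lewis adduct of a borane and a carbonyl compound.

So H1 has to travel from B1 to C9. How high is the saddle point on that journey? And when you say "the barrier", which number do you mean? Let us settle the terms: unless something else is named, an energy here is an electronic energy at ωB97M-V/def2-TZVP on geometries from B3LYP-D3(BJ)/def2-SVP in the gas phase, and a barrier is counted from the reactant at its lowest located minimum. Start with the bare electronic energy, where the step has a 13.2 kcal/mol barrier in electronic energy above the reactant at its lowest located minimum at ωB97M-V/def2-TZVP//B3LYP-D3(BJ)/def2-SVP in the gas phase.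

Now go from one kind of energy to the next. What happens with zero-point energy? You get an 11.9 kcal/mol barrier in electronic energy with zero-point energy above the reactant at its lowest located minimum at ωB97M-V/def2-TZVP//B3LYP-D3(BJ)/def2-SVP in the gas phase. The enthalpy of activation is the difference in enthalpy between the transition state and the reactant. For this step, the calculation gives an 11.7 kcal/mol barrier in enthalpy above the reactant at its lowest located minimum at ωB97M-V/def2-TZVP//B3LYP-D3(BJ)/def2-SVP in the gas phase.

What about free energy? Here you find a 12.1 kcal/mol barrier in free energy (harmonic, 1 atm) above the reactant at its lowest located minimum at ωB97M-V/def2-TZVP//B3LYP-D3(BJ)/def2-SVP in the gas phase. And the low modes? Their treatment after Grimme yields a 12.1 kcal/mol barrier in free energy (low modes after Grimme, 1 atm) above the reactant at its lowest located minimum at ωB97M-V/def2-TZVP//B3LYP-D3(BJ)/def2-SVP in the gas phase.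

Then comes the standard state. With harmonic modes, you arrive at a 12.1 kcal/mol barrier in free energy (harmonic, 1 M) above the reactant at its lowest located minimum at ωB97M-V/def2-TZVP//B3LYP-D3(BJ)/def2-SVP in the gas phase. With the low modes after Grimme, the step shows a 12.1 kcal/mol barrier in free energy (low modes after Grimme, 1 M) above the reactant at its lowest located minimum at ωB97M-V/def2-TZVP//B3LYP-D3(BJ)/def2-SVP in the gas phase.

From where do you start the count? The drawing has one species on its left side. The minimum at the reactant end of the path is a starting point of its own. From that minimum, you have a 13.2 kcal/mol barrier in electronic energy above the minimum at the reactant end of the path at ωB97M-V/def2-TZVP//B3LYP-D3(BJ)/def2-SVP in the gas phase.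

Where does the step lead? The step has a -40.2 kcal/mol reaction energy in electronic energy between the minima at the two ends of the path at ωB97M-V/def2-TZVP//B3LYP-D3(BJ)/def2-SVP in the gas phase. It also has a -39.5 kcal/mol reaction energy in electronic energy between the minima at the two ends of the path at B3LYP-D3(BJ)/def2-SVP in the gas phase.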